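What exactly changes between the two sides of this azide step?

Start from the two sides as drawn: `FC(F)(F)c1cccc(/[CH:4]=[CH:1]\[CH2:7][N:9]=[N+:3]=[N-:5])c1>>FC(F)(F)c1cccc([C@H:4]([N:5]=[N+:3]=[N-:9])[CH:1]=[CH2:7])c1`. The step drawn here, read from left to right, is a [3,3]-sigmatropic shift of an allylic azide (Winstein rearrangement).

On the left stands a primary allylic azide. C7 is a methylene carbon at one end of the three-carbon allyl chain, and it carries the azide group through N9. C4, at the other end of that chain, bears the aryl ring, whose trifluoromethyl group stands meta to C4. C1, the carbon between them, is joined to C4 by the double bond, and the aryl ring and C7 stand cis across it.

On the right stands an isomer of that molecule, a secondary allylic azide. C4 is now a benzylic carbon and a stereocentre, drawn with one configuration, and it holds the azide group through N5. C7 is the terminal methylene of a vinyl group and carries no nitrogen.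

The new bond on the product side is N5-C4, and the bond gone from the reactant side is N9-C7. In the carbon chain, C7-C1 rises to a double bond and C1-C4 drops to a single bond. The azide group is attached by opposite ends on the two sides: on the left N5 is its terminal atom and carries the negative formal charge, and on the right N9 is terminal and carries that charge.

The class is one in which one molecule becomes another; for both reaction energies the reactant side's energy is taken off the product side's: a difference between the reactant and the product, each at its lowest located minimum; a single level serves throughout, B3LYP-D3(BJ)/def2-SVP in the gas phase, for geometries and harmonic frequencies too. The electronic reaction energy of this step, 2.6 kcal/mol, becomes 1.8 kcal/mol with zero-point energy: the correction amounts to -0.8 kcal/mol. The correction is a change in zero-point energy, the energy that every vibration keeps even at absolute zero: as many molecules leave as entered, and what changes is how stiff the vibrations are. Leaving the class aside and counting all 14,077 computed steps in which one molecule becomes another, none larger than 26 non-hydrogen atoms, 0.0 kcal/mol is the median correction, and from -0.9 kcal/mol to +1.8 kcal/mol lie four in five; a step of an unknown class can go by its electronic reaction energy alone, give or take 1.8 kcal/mol. For the 108 steps counted in this class alone the correction has a median of -0.5 kcal/mol and spans -0.9 kcal/mol to -0.3 kcal/mol in four cases of five; the step told here stands inside that range. On a further step of the class the estimate of the reaction energy with zero-point energy is its electronic reaction energy less 0.5 kcal/mol, give or take 0.4 kcal/mol, that range's farthest reach from its median; such a margin covers the correction alone and says nothing of how accurate either reaction energy is. This step by the coarser rule: 2.6 kcal/mol unchanged, against 1.8 kcal/mol from the calculation, a gap of 0.8 kcal/mol, inside that rule's margin of 1.8 kcal/mol. By the class's median, 2.6 kcal/mol less 0.5 kcal/mol, the estimate for this step is 2.1 kcal/mol: a gap of 0.3 kcal/mol to the computed 1.8 kcal/mol, inside the class's margin of 0.4 kcal/mol; here the class's rule comes nearer.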